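The case discussed here is the step `O=[CH:7][CH3:1].CC(C)(N)[CH:3]=[CH2:5]>>O=[C:7]=[CH2:1].CC(C)(N)[CH2:3][CH3:5]`. Sorted by what happens to the bonds, this step stands with steps that start from two molecules, from a public data set, recomputed at one level, in which likewise two carbon-hydrogen bonds form, two carbon-hydrogen bonds break, a carbon-carbon single bond becomes a double bond and a carbon-carbon double bond becomes a single bond. In the steps of one class the same bonds change and the same ones share an atom; the members have at most 10 non-hydrogen atoms. C3-H7 and C5-H1 have to form, and C7-H7 and C1-H1 have to break. One partner is acetaldehyde: C7 is its carbonyl carbon, double-bonded to oxygen and carrying H7, and C1 is its methyl carbon, carrying H1 and two further hydrogens. The other partner is an unsaturated amine. C3 and C5 are the two carbons of its terminal alkene: C5 is a methylene end, and C3 carries one hydrogen and a bond to a saturated carbon that bears two methyl groups and the amino group. At the saddle point the reacting atoms C1, C7, H7, C3, C5 and H1 form a ring of six atoms. C1-C7 rises to a double bond in the product ketene, where C1 is a methylene end and C7 bears the oxygen and C1 alone. C3-C5 drops to a single bond in the saturated amine, where C3 now bears the former H7 and C5, as a methyl end, bears H1. Measured from the separated molecules, the two barriers share one level, B3LYP-D3(BJ)/def2-SVP in the gas phase, which also gave geometries and harmonic frequencies; in this class two molecules meet at the saddle point. At absolute zero the vibrations still hold energy, the zero-point energy; its change up to the saddle point corrects the electronic barrier. The electronic barrier of this step, 49.8 kcal/mol, becomes 46.4 kcal/mol with zero-point energy: the correction amounts to -3.4 kcal/mol. In the 74 steps counted for this class the median correction is -3.3 kcal/mol, four in five from -4.0 kcal/mol to -2.7 kcal/mol; this step's correction lies inside that range. A margin of 0.7 kcal/mol around the electronic barrier less 3.3 kcal/mol took in at least four in five of these steps: keep it for a further step. Here: 49.8 kcal/mol less 3.3 kcal/mol leaves 46.5 kcal/mol, against 46.4 kcal/mol computed: 0.1 kcal/mol apart, inside the margin. This step's electronic barrier is better taken from ωB97M-V/def2-TZVP, which on the same geometries gives 60.1 kcal/mol.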